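Begin with what you can read off the drawing, at the atoms that react: `O=[C:8]=[CH:7]Br.CCC[CH:5]=[O:4]>>CCC[C@@H:5]1[C@@H:7](Br)[C:8](=O)[O:4]1`. As drawn, from left to right, this step is a [2+2] cycloaddition of a ketene with a carbonyl compound to a beta-lactone.

Take the left-hand molecule. What sits on its two reacting carbon atoms? C8 has a double bond to its terminal oxygen and a double bond to C7, and it bears nothing else. C7 carries a bromine atom and one hydrogen. You are looking at a ketene with bromine on its end carbon.

Now the partner, an aldehyde. What sits on its carbonyl group? C5 carries one hydrogen and a propyl chain, and it has a double bond to O4. O4 bears nothing else.

Which bonds must change between the two sides of the arrow? Two bonds form. C7-C5 is a new carbon-carbon bond, joining the bromine-bearing carbon of the ketene to the carbonyl carbon of the aldehyde. C8-O4 is a new carbon-oxygen bond, joining the central carbon of the ketene to the aldehyde oxygen. C7-C8 drops to a single bond, and C5-O4 drops to a single bond.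

Does anything leave? Nothing does: every atom of both molecules stands in the product.

What is new on the right-hand side? The product has a four-membered ring of C5, C7, C8 and O4. In it, C8 bears the carbonyl oxygen, C7 bears the bromine and a hydrogen, and C5 bears the propyl chain and a hydrogen. C5 and C7 are now stereocentres, and the drawing gives each a defined configuration.

B3LYP-D3(BJ)/def2-SVP, gas phase, for energies, geometries and harmonic frequencies alike; in this class two molecules meet at the saddle point, and both barriers count from the separated molecules. Added here is the change in zero-point energy, the energy that a molecule's vibrations keep even at absolute zero. The barrier goes from 14.5 kcal/mol in electronic energy to 16.4 kcal/mol with zero-point energy: by +1.9 kcal/mol. In the 380 reactions counted for this class the median correction is +1.6 kcal/mol, four in five from +1.2 kcal/mol to +1.9 kcal/mol. A margin of 0.4 kcal/mol around the electronic barrier plus 1.6 kcal/mol took in at least four in five of these reactions: keep it for a further reaction. Here: 16.1 kcal/mol by the sum, 16.4 kcal/mol by the calculation: 0.3 kcal/mol apart, inside the margin.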